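Groups first, read off the drawing: `CC/[N:4]=[C:8](\C)[N:6](C)[C:9](=O)c1ccoc1>>CC[N:4](/[C:8](C)=[N:6]/C)[C:9](=O)c1ccoc1`. N4 carries an ethyl group and is double-bonded to C8. C8 carries a methyl group. N6 carries a methyl group and the acyl carbon C9, and C9 carries the carbonyl oxygen and a furan ring, joined through one of the ring carbons. As drawn, from left to right, this step is a 1,3-shift of an acyl group between the two nitrogens of an amidine.

Reactant and product are isomers, each a neutral molecule made of the same atoms. In the reactant N4 has two neighbours, the ethyl carbon and C8, while N6 has three, its methyl carbon, C8 and C9, all joined by single bonds. C8 is the one carbon linking the two nitrogens, and C9 stands at the N6 end of that chain. The two nitrogens differ as drawn: ethyl on one, methyl on the other, with the acyl group on the methyl-bearing one. The labels keep the two ends apart, and the product is a different compound from the reactant.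

Four bonds change. C9-N4 forms and C9-N6 breaks. N6-C8 rises to a double bond, and C8-N4 drops to a single bond. The furan ring and the carbonyl oxygen stay on C9 as drawn, and C8 keeps its methyl group and stays bonded to both nitrogens. New in the product: N4 bears the acyl group beside its ethyl group and C8, and N6 bears its methyl group and a double bond to C8.

Counted from the reactant at its lowest located minimum: electronic energies, gas phase, geometries from B3LYP-D3(BJ)/def2-SVP throughout. +0.8 kcal/mol: by so much this step's barrier moves from B3LYP-D3(BJ)/def2-SVP, 29.3 kcal/mol, to ωB97M-V/def2-TZVP, 30.1 kcal/mol. For that change the class's median is +1.4 kcal/mol over 51 steps computed alike; eight of ten lie between +0.8 kcal/mol and +2.0 kcal/mol; this step lies at the lower edge of that span. What to allow for on a next step of this class computed alike: 0.6 kcal/mol around the barrier at B3LYP-D3(BJ)/def2-SVP with the class's median added, as in eight of ten or more of these steps. For this step the sum is 30.7 kcal/mol and the barrier at ωB97M-V/def2-TZVP 30.1 kcal/mol: 0.6 kcal/mol apart, within the allowance; taken as it is, the barrier at B3LYP-D3(BJ)/def2-SVP misses that at ωB97M-V/def2-TZVP by 0.8 kcal/mol; this step is itself among the 51 steps counted.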